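`COC(=O)[N-:1]/[N+:9](C)=[N:3]/C.CC[C:7]#[CH:8]>>CC[C:7]1=[CH:8][N:1](C(=O)OC)[N:9](C)[N:3]1C`

`C/[N:3]=[N+:9](\C)[N-:1]C(=O)C(F)(F)F.CC[C:7]#[CH:8]>>CC[C:7]1=[CH:8][N:1](C(=O)C(F)(F)F)[N:9](C)[N:3]1C`

Each of the two reactions drawn here, read from left to right, is a 1,3-dipolar cycloaddition of an azimine to an alkyne.

The single change between the two structures is the group on N1: the methoxycarbonyl member carries a methoxycarbonyl group there, the trifluoroacetyl member a trifluoroacetyl group. In both, the carbonyl carbon of that group is bonded directly to N1; it bears a methoxy group in the methoxycarbonyl member and a trifluoromethyl group in the trifluoroacetyl member. The rest of each azimine is a chain of three nitrogens, N1, N9 and N3, with a formal negative charge on N1, a formal positive charge on N9, and one methyl group each on N9 and N3. N3-N9 is drawn as a double bond. The partner in both reactions is a terminal alkyne: C7 bears an ethyl group, C8 bears a hydrogen, and C7-C8 is a triple bond. Two bonds form, N3-C7 and N1-C8, and they join the ends of the nitrogen chain to the two alkyne carbons. N3-N9 drops to a single bond, and C7-C8 drops to a double bond. The changed group therefore stands on an atom that gains a bond. Each product is a five-membered ring of N1, N9, N3, C7 and C8, with no formal charges and with its one ring double bond between C7 and C8.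

The numbers compared are electronic energies at B3LYP-D3(BJ)/def2-SVP; a gap is called only where it is larger than 1.0 kcal/mol; the two barriers have the same kind of zero: the separated molecules; the energies in both media rest on the geometries optimised in the gas phase.

The methoxycarbonyl member comes to a barrier of 6.8 kcal/mol in the gas phase, the trifluoroacetyl member to one of 7.2 kcal/mol: the two lie 0.4 kcal/mol apart, too close to call.

For the methoxycarbonyl member the barrier in a conductor-like polarizable continuum model of acetonitrile is 11.4 kcal/mol, for the trifluoroacetyl member it is 12.6 kcal/mol; the gap is 1.2 kcal/mol, and the lower barrier is the methoxycarbonyl member's.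

The barriers move by +4.6 kcal/mol for the methoxycarbonyl member and by +5.4 kcal/mol for the trifluoroacetyl member between the gas phase and the conductor-like model of acetonitrile; the gap, the trifluoroacetyl member's barrier less the methoxycarbonyl member's, goes from +0.4 kcal/mol to +1.2 kcal/mol: a move of 0.8 kcal/mol.

Among 354 counted pairs that 297 reactions of the class form, the sizes of the moves have these medians: 3.7 kcal/mol for a barrier, 1.1 kcal/mol for a gap; for eight of ten gaps the move is 2.1 kcal/mol or less; of the 213 pairs with a called gap in the gas phase the order is the same in the conductor-like model of acetonitrile for 173, the other way round for 2 and too close to call for 38; the class's count takes in this pair too.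

Where a further pair of the class comes in, the gap in the gas phase stands for the gap in the conductor-like model of acetonitrile, give or take 2.1 kcal/mol in eight cases of ten; a barrier by itself moves by 3.7 kcal/mol in the median, at least twice as far as a gap (1.1 kcal/mol); these numbers are on the change of medium alone, not on how true the continuum model is.

This pair's gap moves by 0.8 kcal/mol, within the allowance of 2.1 kcal/mol; the order of the two is too close to call in the gas phase and called in the conductor-like model of acetonitrile, with the methoxycarbonyl member the lower.

How often such an estimate holds was counted on some computed cases of the class; for further cases it may hold less often.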